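I look at the groups on the reacting atoms in `c1cc(ccc1-c1oc(c(Cn2c3ccc(cc3cc2)C[CH:8]OCC)n1)C)F.[CH2:4]=[CH:6]C#N>>c1(c(nc(-c2ccc(cc2)F)o1)Cn1ccc2cc(C[C@H:8](OCC)[CH2:4][CH:6]C#N)ccc21)C`. C8 carries the radical. It bears an ethoxy group, one hydrogen and a methylene group attached to the fused ring system. C4 is the terminal carbon of acrylonitrile. C6 is its neighbour and bears the cyano group. What has to change? C8-C4 forms. C4-C6 drops to a single bond, and the radical sits on C6 in the product.

As drawn, the step is an attack of a carbon radical on an alkene with an acceptor group.

I take the forecaster's reasoning next. The forecaster reasoned that the ethoxy oxygen would make C8 a nucleophilic radical centre. The forecaster judged that the cyano group would give acrylonitrile a low-lying acceptor orbital. It reasoned that this polar match should lower the barrier. It reasoned that a strongly exothermic step should have an early transition state, with a long C8-C4 distance. The forecaster reasoned that the large ring framework would hold acrylonitrile close in the reactants. It argued that part of this binding would be given up at the transition state. It expected that loss to add to the intrinsic barrier.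

I turn to the forming bond. The computed structure has C8-C4 of length 2.39 Å at the transition state. The guess of 2.33 Å for C8-C4 came out 0.06 Å too short.

The alkene bond comes next. The calculation shows C4-C6 measuring 1.33 Å at the reactant end of the path and a C4-C6 distance of 1.35 Å in the transition state. The product has a C8-C4 distance of 1.54 Å at the product end and a C4-C6 distance of 1.49 Å at the path's product end.

Now the energy. The measure is gas-phase electronic energy, from the complex of the two partners. The energies and structures rest on the neural network potential OrbMol v2.

How high is the climb? I get a barrier of 2.2 kcal/mol. The blind guess of 7.0 kcal/mol for the barrier turned out 4.8 kcal/mol too high. A single arrangement and conformer of the partners was followed, and a lower one is not ruled out.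

Where does the step finish? I land on a -26.8 kcal/mol reaction energy, between the two end minima. The potential stands in for ωB97M-V in def2-TZVPD.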